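Student: For `C1N2C(N(O[CH:9]F)[C@@H]1C(C)=C[C@H]2C(N)=O)=O.[CH2:7]=[CH:1]C#N>>[C@@H]1(N2C(=O)N(O[C@H:9](F)[CH2:7][CH:1]C#N)[C@H](C(=C1)C)C2)C(N)=O`, which bonds change, and how high is the barrier?

Tutor: C9-C7 is the one bond that has to be made. No bond is drawn as breaking. C7-C1, the double bond of the acrylonitrile, becomes a single bond. Now look at the groups around those atoms. C9 carries one hydrogen, a fluorine and an oxygen, and it is drawn with an open valence. That oxygen is joined to a ring nitrogen, and the nitrogen stands next to a ring carbonyl. On the other partner, C7 is the methylene end, and C1 carries the cyano group. In the product, the open valence is drawn on C1. The step is an addition of a carbon radical to an alkene that bears an acceptor group.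

Two questions come out of that reading. How far apart are C9 and C7 at the transition state, and how far has the alkene bond stretched there? The optimised structure has C9-C7 at 2.39 Å at the saddle point and C7-C1 at 1.35 Å at the saddle point. To judge those two values, place them beside the outer pictures. The alkene bond appears there as C7-C1 at 1.33 Å at the reactant end of the path and C7-C1 at 1.49 Å at the path's product end. For the new bond, the comparison value is C9-C7 at 1.53 Å at the product end of the path.

Now we can turn to your question about the energy. OrbMol v2 (a neural network potential) gave geometries and energies. For the energies, barriers count from the partners' complex, in gas-phase electronic energy. How high is the climb to the transition state? The calculation gives a barrier that comes to 2.2 kcal/mol. And where does the step finish? For the whole step, the computed value is a reaction energy of -33.1 kcal/mol between the minima at either end. Only one starting conformer and arrangement of the partners was followed. The potential imitates ωB97M-V with def2-TZVPD.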